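`Br[c:7]1o[cH:2][cH:4][cH:9]1.C1CC1[CH:8]=[O:5]>>Br[C@:7]12O[C@H:2]([CH:4]=[CH:9]1)[O:5][C@@H:8]2C1CC1`

`CO[c:7]1o[cH:2][cH:4][cH:9]1.C1CC1[CH:8]=[O:5]>>CO[C@@:7]12O[C@@H:2]([CH:4]=[CH:9]1)[O:5][C@H:8]2C1CC1`

The two reactions drawn here belong to one class: read from left to right, each is a hetero-Diels-Alder reaction of a diene with a heterodienophile.

The bromo member and the methoxy member share their heterodienophile, cyclopropanecarbaldehyde, and the changes in bonding. In this aldehyde, the carbonyl carbon C8 bears a cyclopropyl group and a hydrogen, and the carbonyl oxygen is O5. The diene in each reaction is a substituted furan, a ring of five atoms in which the ring oxygen links C7 and C2, while C9 and C4 complete the path between them. Two bonds form: C7-C8 forms between the furan and the carbonyl carbon, and C2-O5 forms between the furan and the carbonyl oxygen. No bond breaks. Within the furan, C7-C9 and C4-C2 each drop to a single bond and C9-C4 rises to a double bond, while C8-O5 drops to a single bond. The one group that is changed stands directly on a reacting atom: C7, which gains a bond, carries a bromine atom in the bromo member and a methoxy group, attached through its oxygen, in the methoxy member. C2 carries a hydrogen in both. Each product is a bridged bicycle with bridgeheads C7 and C2, linked by the former furan oxygen, by C9 and C4, and by C8 and O5. The last two links make up a ring of six atoms.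

The kind of energy and the medium stay the same throughout: electronic energy, in the gas phase; no structure is optimised anew for either level: the geometries are those of B3LYP-D3(BJ)/def2-SVP; both members' barriers are counted from the separated molecules; which barrier is the lower is said only for gaps over 1.0 kcal/mol.

The barriers at B3LYP-D3(BJ)/def2-SVP are 25.9 kcal/mol for the bromo member and 26.8 kcal/mol for the methoxy member; at 0.9 kcal/mol apart the two are too close to call.

At B3LYP-D3(BJ)/def2-TZVP one finds a barrier of 28.9 kcal/mol for the bromo member and of 30.3 kcal/mol for the methoxy member: the two lie 1.4 kcal/mol apart, and the bromo member has the lower barrier.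

The barriers move by +3.0 kcal/mol for the bromo member and by +3.5 kcal/mol for the methoxy member between B3LYP-D3(BJ)/def2-SVP and B3LYP-D3(BJ)/def2-TZVP; the gap between the two, counted as the methoxy member's barrier less the bromo member's, changes from +0.9 kcal/mol to +1.4 kcal/mol, by 0.5 kcal/mol.

With 509 pairs of 516 reactions of this class counted, a barrier's move has a median size of 3.8 kcal/mol, a gap's move one of 0.3 kcal/mol, and eight of ten gaps move by no more than 0.9 kcal/mol; 357 of the pairs have a gap that is called at B3LYP-D3(BJ)/def2-SVP: at B3LYP-D3(BJ)/def2-TZVP the order is kept in 334 of these, turned round in 1 and too close to call in 22; this pair is among those counted.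

Should a further pair of this class come up, carry the gap over from B3LYP-D3(BJ)/def2-SVP to B3LYP-D3(BJ)/def2-TZVP unchanged and allow 0.9 kcal/mol, which covers eight cases of ten; against a gap's 0.3 kcal/mol, a barrier's own median move is 3.8 kcal/mol: twice as much or more; how true either level is lies outside these numbers.

The gap of this pair moves by 0.5 kcal/mol, which lies within the 0.9 kcal/mol of eight in ten; too close to call at B3LYP-D3(BJ)/def2-SVP, the pair's order is called at B3LYP-D3(BJ)/def2-TZVP: the bromo member has the lower barrier.

How often such an estimate holds was counted on some computed cases of the class; for further cases it may hold less often.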